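Student: How close can someone come to this step's barrier and transition state from the structures alone?

Tutor: Let us begin with what the forecaster could see, and what not. It had the drawn structures, the bonds that change and the question. It saw no number from the calculation: no energy, no length, no bond order. Here is the step it was shown: `O=[c:5]1[o:7][c:4](-c2ccc(C3CCC3)cc2)[n:2][s:6]1>>O=[C:5]=[O:7].c1cc([C:4]#[N+:2][S-:6])ccc1C1CCC1`. The step drawn here, read from left to right, is a loss of carbon dioxide from a 1,3,4-oxathiazol-2-one to a nitrile sulfide.

Read the drawing with me. The reactant is a five-membered ring built from C5, O7, C4, N2 and S6. C5 carries the oxygen outside the ring, and C4 carries a benzene ring with a cyclobutyl group in the para position. C4-O7 and S6-C5 are the two bonds that break. C5 leaves with both of its oxygens, and C4, N2 and S6 stay joined as a chain on the benzene ring.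

Now the reasoning that ran from those structures. The forecaster reasoned that the nitrile sulfide would be much less stabilized than carbon dioxide. It reasoned that the ring would lose its delocalization before the products gained theirs. The forecaster inferred the height of the barrier from these two thoughts. The forecaster expected the two bonds to break out of step. The forecaster argued that S6-C5 would be the longer and weaker bond in the reactant. Its cleavage would leave a sulfur centre able to carry negative charge. That bond should lead, and it should reach a long separation at the transition state. C4-O7 should start shorter and stronger, and it should lag and stretch less in absolute terms. From this the forecaster inferred a distance for each bond. The forecaster judged that the product fragments would be neither strongly uphill nor strongly downhill, and it concluded that the transition state would be central.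

Let us go through the calculation one item at a time. The level is ωB97M-V/def2-TZVP//B3LYP-D3(BJ)/def2-SVP in the gas phase and the energies are given in electronic energy, unless something else is named; a barrier is counted from the reactant at its lowest located minimum. For the step as drawn, the calculation arrives at a barrier of 41.0 kcal/mol in electronic energy above the reactant at its lowest located minimum at ωB97M-V/def2-TZVP//B3LYP-D3(BJ)/def2-SVP in the gas phase. The blind forecast of 32.0 kcal/mol for the barrier in electronic energy above the reactant at its lowest located minimum at ωB97M-V/def2-TZVP//B3LYP-D3(BJ)/def2-SVP in the gas phase came out 9.0 kcal/mol too low. Across the whole step comes a reaction energy in electronic energy between the separate, relaxed molecules of the two sides at ωB97M-V/def2-TZVP//B3LYP-D3(BJ)/def2-SVP in the gas phase that comes to 21.7 kcal/mol. At this level and in electronic energy, the separate products lie further uphill than the forecaster judged.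

Take the breaking bonds one at a time. The optimised structures have C4-O7 at 1.37 Å at the reactant end of the path and C4-O7 at 2.05 Å at the transition state. The forecast of 1.90 Å for C4-O7 came out 0.15 Å too short, which counts as a hit. At sulfur, the calculation has S6-C5 at 1.79 Å at the reactant end of the path and S6-C5 at 2.19 Å at the transition state. The forecast of 2.35 Å for S6-C5 came out 0.16 Å too long. The forecast that C4-O7 would stretch less than S6-C5 does not hold.

How far have the bonds come at the transition state? Bond orders are Wiberg bond orders in the IAO basis and charges are IAO charges, at B3LYP-D3(BJ)/def2-SVP. The two breaking bonds stand at a C4-O7 bond order of 0.27 at the transition state and an S6-C5 bond order of 0.53. Beside them the calculation has a C4-N2 bond order of 2.22 and a C5-O7 bond order of 1.54. For the carbon of the leaving unit, the charges are 0.37 e on C5 at the reactant end of the path and 0.51 e on C5 at the transition state. Its ring oxygen carries -0.30 e on O7 at the reactant end of the path and -0.44 e on O7 at the transition state.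

Now the course of the path. Along the path the bonds change in one stage. On the sequence of the two breaks, along the path C4-O7 changes before S6-C5. At the transition state, S6-C5 is less advanced than C4-O7. C4-O7 has made 74% of its change in bond order at the transition state, and S6-C5 has made 50% of its change in bond order. The forecast that S6-C5 would lead and C4-O7 would lag does not hold. The two breaking bonds have made 62% of their change in bond order on average. The blind forecast that the transition state would be central does not hold: the transition state is late.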